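Notes to self on the hydrogen shift in `C#C/C=[N:1]\C=[CH2:3]`. Two bonds matter: N1-H3 forms and C3-H3 breaks. Nothing else on the list of changing bonds.

With labels the reactant is `C#C/C=[N:1]\C=[CH2:3]`. C3 is the terminal carbon of the vinyl group, and the vinyl group hangs on the imine nitrogen N1. On the other side of N1 sits the imine carbon, which carries the ethynyl group. H3 is one of the hydrogens on C3. The product is `[H]/[C-:3]=C/[NH+:1]=C\C#C`: N1 now carries the former H3 and a formal positive charge, C3 keeps one hydrogen and carries a formal negative charge. The carbon skeleton is drawn the same on both sides, so this is purely a move of H3 from one end of a three-atom unit to the other. Counting N1, the carbon between, C3 and H3, the reacting atoms form a ring of four atoms at the transition state.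

Questions to carry along the path. Do the two bond changes go together or one after the other? Where on the path does the top lie? How high is it? And how much energy is given back on the product side?

Conventions, so I do not have to look them up again: bond orders are Wiberg bond orders in the IAO basis and charges are IAO charges. For energies, unless something else is named, an energy here is an electronic energy at B3LYP-D3(BJ)/def2-SVP in the gas phase, and a barrier is counted from the minimum at the reactant end of the path.

Start near the reactant end and look at where H3 stands between its two partners. 7% into the stretch of the path in which the bonds change, the electronic energy at B3LYP-D3(BJ)/def2-SVP in the gas phase stands at 26.1 kcal/mol above the minimum at the reactant end of the path; N1-H3 is 1.77 Å long (bond order 0.05), C3-H3 is 1.12 Å long (0.88).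

Next thing to settle is the order of events in the four-membered ring. In the calculation, along the path C3-H3 and N1-H3 change together. To pin that down for each bond, N1-H3 reaches half of its change at 52% of the stretch of the path in which the bonds change, and C3-H3 reaches half of its change at 51% of that stretch.

Now the top. As for its position, the transition state comes at 62% of that stretch. Look at H3 there, held between N1 and C3: 62% into the stretch of the path in which the bonds change, the electronic energy at B3LYP-D3(BJ)/def2-SVP in the gas phase stands at 67.1 kcal/mol above the minimum at the reactant end of the path; N1-H3 is 1.21 Å long (bond order 0.53), C3-H3 is 1.61 Å long (0.35). On the character of that saddle point, judged by how far the bond changes have come, the transition state is late.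

The height of the climb comes out as a barrier in electronic energy above the minimum at the reactant end of the path at B3LYP-D3(BJ)/def2-SVP in the gas phase that comes to 67.1 kcal/mol. A single point on the same geometry gives a barrier in electronic energy above the minimum at the reactant end of the path at ωB97M-V/def2-TZVP//B3LYP-D3(BJ)/def2-SVP in the gas phase that comes to 70.3 kcal/mol.

Remaining question: what does the far side of the top look like, once H3 sits on nitrogen and C3 is left with its formal negative charge? Check the energy and both distances close to the product end of the stretch. 97% into the stretch of the path in which the bonds change, the electronic energy at B3LYP-D3(BJ)/def2-SVP in the gas phase stands at 61.2 kcal/mol above the minimum at the reactant end of the path; N1-H3 is 1.05 Å long (bond order 0.77), C3-H3 is 1.99 Å long (0.09).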